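`Fc1cc(F)cc([C:2]2=[CH:6][C@@H:4]3O[C@H:3]2[CH:8]=[CH:5]3)c1`

In the bicyclic reactant, C2 carries a difluorophenyl group whose two fluorine atoms stand meta to the point of attachment, and C2 bears no hydrogen. C3 and C4 each bear one hydrogen and the bridging oxygen, while C5, C6 and C8 each bear one hydrogen and no other substituent. The reaction as drawn is `Fc1cc(F)cc([C:2]2=[CH:6][C@@H:4]3O[C@H:3]2[CH:8]=[CH:5]3)c1>>Fc1cc(F)cc([C:2]#[CH:6])c1.o1[cH:4][cH:5][cH:8][cH:3]1`. As drawn, from left to right, this step is a retro-Diels-Alder loss of an alkyne from a 7-oxanorbornadiene to a furan.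

The reactant `Fc1cc(F)cc([C:2]2=[CH:6][C@H:4]3[CH:5]=[CH:8][C@@H:3]2O3)c1` is a bicycle with C3 and C4 as its bridgeheads. Three bridges join them: the oxygen atom alone, the pair C2 and C6 linked by a double bond, and the pair C8 and C5 linked by a second double bond. C3 is bonded to C2 and C8, and C4 is bonded to C6 and C5. The carbon skeleton is a six-membered ring of C2, C6, C4, C5, C8 and C3, and the oxygen spans it to close two five-membered rings. The aryl group stands on the alkene carbon next to C3, and the alkene carbon next to C4 carries hydrogen.

Two bonds break and none forms. C4-C6 and C3-C2 are the bonds lost, each a single bond from a bridgehead to the aryl-bearing alkene pair. C2 and C6 leave as `[CH:6]#[C:2]c1cc(F)cc(F)c1`, a terminal alkyne with the aryl group on C2 and hydrogen on C6. C2-C6 rises to a triple bond. The remaining atoms make up `[cH:8]1[cH:5][cH:4]o[cH:3]1`, a five-membered ring of the oxygen, C3, C8, C5 and C4. In this ring C4-C5 and C8-C3 rise to double bonds and C5-C8 drops to a single bond, while C3 and C4 each keep their hydrogen and oxygen and are stereocentres no longer.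

The geometries come from B3LYP-D3(BJ)/def2-SVP; the barriers, electronic energies in the gas phase, count from the reactant at its lowest located minimum. This step's barrier is 34.5 kcal/mol at B3LYP/def2-SVP and 35.0 kcal/mol at B3LYP-D3(BJ)/def2-SVP: it moves by +0.5 kcal/mol. For that change the class's median is -0.1 kcal/mol over 153 steps computed alike; eight of ten lie between -0.5 kcal/mol and +0.7 kcal/mol; this step lies inside that span. Between B3LYP/def2-SVP and B3LYP-D3(BJ)/def2-SVP the class's median move is small, -0.1 kcal/mol: on a next step of this class computed alike it is the allowance that counts: 0.8 kcal/mol around the barrier at B3LYP/def2-SVP with the median added, as in eight of ten or more of these steps. Held against this step: the sum, 34.4 kcal/mol, lies 0.6 kcal/mol from the barrier at B3LYP-D3(BJ)/def2-SVP, 35.0 kcal/mol: inside the allowance.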